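`C1CC(/[CH:4]=[CH:7]/[CH2:3][SiH3:9])C1>>C1CC([C@@H:4]([SiH3:9])[CH:7]=[CH2:3])C1`

`FC(F)(F)c1ccc(/[CH:4]=[CH:7]/[CH2:3][SiH3:9])cc1>>FC(F)(F)c1ccc([C@@H:4]([CH:7]=[CH2:3])[SiH3:9])cc1`

As drawn, from left to right, either reaction is a 1,3-silyl shift of an allylsilane.

The single change between the two structures is the group on C4: a cyclobutyl group in the cyclobutyl member, a 4-(trifluoromethyl)phenyl group in the 4-(trifluoromethyl)phenyl member. The rest of the two reactants is alike. Each holds a three-carbon allyl chain in which C4 is double-bonded to C7, with the double bond drawn trans, C7 is singly bonded to C3, and C3 carries the silyl group through its silicon atom, Si9. In both reactions the Si9-C3 bond breaks and the Si9-C4 bond forms. C7-C4 drops to a single bond, and C3-C7 rises to a double bond. The varied group stands directly on C4, an atom that gains a bond, and its own link to C4 stays intact. In the cyclobutyl member that link runs to a carbon of the cyclobutane ring. In the 4-(trifluoromethyl)phenyl member it runs to a carbon of the benzene ring, and the trifluoromethyl group stands para to that carbon, away from the reacting atoms. Each product ends in a vinyl group made up of C7 and the methylene end C3, and its C4 bears silyl, hydrogen, that vinyl group and the varied group.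

Electronic energy and the gas phase apply to every barrier here; gaps of 1.0 kcal/mol or less are left uncalled; both levels use one set of geometries, optimised at B3LYP-D3(BJ)/def2-SVP; for either member a barrier is the height above the reactant at its lowest located minimum.

The cyclobutyl member's barrier stands at 50.8 kcal/mol and the 4-(trifluoromethyl)phenyl member's at 47.5 kcal/mol at B3LYP-D3(BJ)/def2-SVP: the two lie 3.3 kcal/mol apart, and the 4-(trifluoromethyl)phenyl member has the lower barrier.

At B3LYP-D3(BJ)/def2-TZVP the calculation gives 49.5 kcal/mol for the cyclobutyl member and 46.2 kcal/mol for the 4-(trifluoromethyl)phenyl member; the gap is 3.3 kcal/mol, and the lower barrier is the 4-(trifluoromethyl)phenyl member's.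

The change from B3LYP-D3(BJ)/def2-SVP to B3LYP-D3(BJ)/def2-TZVP moves the cyclobutyl member's barrier by -1.3 kcal/mol and the 4-(trifluoromethyl)phenyl member's by -1.3 kcal/mol; the gap, the 4-(trifluoromethyl)phenyl member's barrier less the cyclobutyl member's, stays at -3.3 kcal/mol: unchanged to the tenth.

Taking the counted pairs of the class together, 257 pairs of 198 reactions, the sizes of the moves have these medians: 1.3 kcal/mol for a barrier, 0.1 kcal/mol for a gap; for eight of ten gaps the move is 0.4 kcal/mol or less; taken over the 166 pairs whose gap is called at B3LYP-D3(BJ)/def2-SVP: the same order at B3LYP-D3(BJ)/def2-TZVP in 157, the other order in none, too close to call in 9; this pair is among those counted.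

When a further pair of the class is taken up, the estimate of the gap at B3LYP-D3(BJ)/def2-TZVP is the gap at B3LYP-D3(BJ)/def2-SVP, to within 0.4 kcal/mol in eight cases of ten; the barriers themselves move at least twice as far: 1.3 kcal/mol in the median against 0.1 kcal/mol; these numbers leave aside how near either level comes to the truth.

This pair's own move of the gap, 0.0 kcal/mol, lies within the 0.4 kcal/mol that covers eight cases of ten; and the order stands: the lower barrier is the 4-(trifluoromethyl)phenyl member's at B3LYP-D3(BJ)/def2-SVP and at B3LYP-D3(BJ)/def2-TZVP.

How often such an estimate holds was counted on some computed cases of the class; for further cases it may hold less often.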